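Take the two partners as drawn, `C[S:5]Cc1ccccc1Cl` and `C=C[CH2:1][Cl:9]`, and read off what surrounds the reacting atoms. On S5 you find a methyl group and a benzyl group, and the ring of that benzyl group carries a chlorine atom ortho to its methylene carbon. On C1 you find Cl9 and two hydrogens, and next to C1 stands the vinyl group of the allyl chain. Now write the step out in full: `C[S:5]Cc1ccccc1Cl.C=C[CH2:1][Cl:9]>>C=C[CH2:1][S@@+:5](C)Cc1ccccc1Cl.[Cl-:9]`. You can see that two bonds are involved: S5-C1 forms and C1-Cl9 breaks. As drawn, from left to right, this step is a bimolecular alkylation of a sulfide by an alkyl halide to a sulfonium salt.

What would you predict with only these drawings in hand? Try it yourself before any number appears. The forecaster thought S5 should attack C1 from the side opposite Cl9. The forecaster reasoned that sulfur should be a soft nucleophile and chloride a fairly good leaving group. It judged from these two features how high the barrier should be. The forecaster argued that neutral partners going to ions should pass through a product-like, late transition state. It expected C1-Cl9 to change before S5-C1. It pictured a single smooth stage and no intermediate plateau. Keep those expectations in mind as we go.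

Two conventions come before we walk the path. Barriers are counted from the complex of the two partners; unless something else is named they are given in electronic energy, in a conductor-like polarizable continuum model of acetonitrile, at B3LYP-D3(BJ)/ma-def2-SVP (with p functions on hydrogen); the geometries were optimised in that medium too. As for the bonds, by bond order is meant the Wiberg bond order in the IAO basis, by charge the IAO charge.

Now walk along the path with your eye on S5-C1 and C1-Cl9. 2% into the stretch of the path in which the bonds change, the electronic energy at B3LYP-D3(BJ)/ma-def2-SVP (with p functions on hydrogen) in a conductor-like polarizable continuum model of acetonitrile stands at 3.3 kcal/mol above the complex of the two partners; S5-C1 is 3.09 Å long (bond order 0.03), C1-Cl9 is 1.94 Å long (0.84).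

Where does the transition state lie? The transition state comes at 47% of the stretch of the path in which the bonds change. And what do S5-C1 and C1-Cl9 look like at that spot? 47% into the stretch of the path in which the bonds change, the electronic energy at B3LYP-D3(BJ)/ma-def2-SVP (with p functions on hydrogen) in a conductor-like polarizable continuum model of acetonitrile stands at 11.5 kcal/mol above the complex of the two partners; S5-C1 is 2.62 Å long (bond order 0.30), C1-Cl9 is 2.49 Å long (0.34).

How high is the barrier, then? The calculation gives a barrier in electronic energy above the complex of the two partners at ωB97M-V/def2-TZVP//B3LYP-D3(BJ)/ma-def2-SVP (with p functions on hydrogen) in a conductor-like polarizable continuum model of acetonitrile that comes to 22.2 kcal/mol. Beside it stands a barrier in electronic energy above the complex of the two partners at B3LYP-D3(BJ)/ma-def2-SVP (with p functions on hydrogen) in a conductor-like polarizable continuum model of acetonitrile that comes to 11.5 kcal/mol. The blind forecast of 24.0 kcal/mol for the barrier in electronic energy above the complex of the two partners at B3LYP-D3(BJ)/ma-def2-SVP (with p functions on hydrogen) in a conductor-like polarizable continuum model of acetonitrile came out 12.5 kcal/mol too high.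

Turning to the position of the saddle point, the blind forecast that the transition state would be late does not hold: the two forming and breaking bonds have made 48% of their change in bond order at the transition state, on average: by that measure (under 40% early, over 60% late) it is central; where it lies on the way, in per cent of the stretch, is another measure. Concerning the sequence, the blind forecast that C1-Cl9 would change before S5-C1 along the path has the numbers leaning in its favour: they put C1-Cl9 ahead at the transition state, though not by enough on every measure for a firm call. The forecast that the path would run in one stage holds: along the path the bonds change in one stage.

Stay with S5-C1 and C1-Cl9 for one more point. 98% into the stretch of the path in which the bonds change, the electronic energy at B3LYP-D3(BJ)/ma-def2-SVP (with p functions on hydrogen) in a conductor-like polarizable continuum model of acetonitrile stands at 0.4 kcal/mol above the complex of the two partners; S5-C1 is 2.02 Å long (bond order 0.83), C1-Cl9 is 3.05 Å long (0.03).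

Mind you, the point at 98% of that stretch is not the path's end: its energy stands 8.2 kcal/mol above the minimum at the product end of the path. For the whole step the calculation gives a -7.8 kcal/mol reaction energy in electronic energy between the minima at the two ends of the path at B3LYP-D3(BJ)/ma-def2-SVP (with p functions on hydrogen) in a conductor-like polarizable continuum model of acetonitrile.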